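Two molecules react in this case, and the groups on their reacting atoms can be read straight off the drawing: `C/[N+:9]([CH2-:2])=[CH:1]/[C:3](C)=O.COC(=O)[CH:8]=[CH2:7]>>COC(=O)[C@@H:8]1[C@H:1]([C:3](C)=O)[N:9](C)[CH2:2][CH2:7]1`. In the first molecule N9 carries the formal positive charge and a methyl group, and it has two other carbon neighbours. One of them, C2, is a methylene end with the formal negative charge and no substituent. The other, C1, is doubly bonded to N9 and bears an acetyl group, attached through its carbonyl carbon C3. In the second molecule C7 is a terminal methylene carbon, and C8, at the other end of the double bond C8-C7, carries the methoxycarbonyl group.

As drawn, from left to right, this step is a 1,3-dipolar cycloaddition of an azomethine ylide to an alkene.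

Two bonds form: C1-C8 and C2-C7. C8-C7 drops to a single bond, and so does C1-N9. The product as drawn holds a five-membered ring with one nitrogen, which keeps its methyl group, and the acetyl and methoxycarbonyl groups stand on neighbouring ring carbons. The transition state on this path has the exo shape, with the methoxycarbonyl group as the reference group. The drawing leaves two matters open: the height of the path and the timing of the two new bonds.

Here the level is B3LYP-D3(BJ)/def2-SVP in the gas phase, energies are told in electronic energy and a barrier is measured from the complex of the two partners, save where something else is named. For the bonds, charges are IAO charges and bond orders are Wiberg bond orders in the IAO basis.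

Where does the transition state lie on the way from one end of the path to the other? The transition state is reached at 28% of the stretch of the path in which the bonds change. For C1-C8 and C2-C7, at 28% of the stretch of the path in which the bonds change, the electronic energy at B3LYP-D3(BJ)/def2-SVP in the gas phase is 4.0 kcal/mol above the complex of the two partners, with C1-C8 at 2.76 Å (bond order 0.16), C2-C7 at 2.19 Å (0.36). The climb to that point comes out as a barrier of 4.0 kcal/mol in electronic energy above the complex of the two partners at B3LYP-D3(BJ)/def2-SVP in the gas phase. Beside it stands a barrier of 7.1 kcal/mol in electronic energy above the complex of the two partners at ωB97M-V/def2-TZVP//B3LYP-D3(BJ)/def2-SVP in the gas phase.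

Which of the two new bonds has come further there? At the transition state, C2-C7 is further along than C1-C8. And how far have the bond changes come as a whole? Judged by how far the bond changes have come at the transition state, 25% on average (under 40% early, over 60% late), the transition state is early; the per cent of the stretch says where it lies on the way, which is another measure.

C2-C7 links the two methylene carbons, and C1-C8 links the two carbons with carbonyl substituents. Do these two bonds change together, or one after the other? Along the path C2-C7 changes before C1-C8. In terms of position on the path, C2-C7 is half changed at 36% of the stretch of the path in which the bonds change, and C1-C8 is half changed at 69% of that stretch. Along the path the bonds change in one stage.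

Then, for C1-C8 and C2-C7 once again, at 98% of the stretch of the path in which the bonds change, the electronic energy at B3LYP-D3(BJ)/def2-SVP in the gas phase is 29.7 kcal/mol below the complex of the two partners, with C1-C8 at 1.74 Å (bond order 0.84), C2-C7 at 1.55 Å (0.98). The path goes on beyond the point at 98% of that stretch: the energy there is still 7.7 kcal/mol above the minimum at the product end of the path. The step as a whole carries a -37.4 kcal/mol reaction energy in electronic energy between the minima at the two ends of the path at B3LYP-D3(BJ)/def2-SVP in the gas phase. For steps of this kind the more reliable ωB97M-V/def2-TZVP puts the reaction energy about 9 kcal/mol lower than B3LYP-D3(BJ)/def2-SVP does, which would make it about -46 kcal/mol for this step.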